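In `COc1cc[c:2]([O:6]/[C:3](C(F)(F)F)=[N:9]/C)cc1>>COc1cc[c:2]([N:9](C)[C:3](C(F)(F)F)=[O:6])cc1`, a trifluoromethyl group sits on C3, a methyl group sits on N9, and C2 is the ring carbon para to a methoxy group. The step drawn here, read from left to right, is a Chapman rearrangement. The molecule on the left, `C/[N:9]=[C:3](/[O:6][c:2]1ccc(OC)cc1)C(F)(F)F`, is an aryl imidate: O6 bridges C2 of the benzene ring and C3, and C3 carries a double bond to N9. The molecule on the right, `COc1cc[c:2]([N:9](C)[C:3](=[O:6])C(F)(F)F)cc1`, is a tertiary amide: N9 is bonded to C2 of the ring and to C3, and O6 is the carbonyl oxygen on C3. Each side holds one molecule, the two are isomers, and neither carries a formal charge. At C2 one bond forms and one breaks: C2-N9 is new on the product side, and C2-O6 is gone from it. In the same step, O6-C3 rises to a double bond and C3-N9 drops to a single bond. The three-atom unit O6-C3-N9 is bound to the ring through O6 on the left and through N9 on the right. N9 changes from a two-coordinate imine nitrogen to a three-coordinate amide nitrogen, and O6 changes from two-coordinate to one-coordinate. Throughout this class one molecule becomes another; the level is B3LYP-D3(BJ)/def2-SVP in the gas phase, for geometries and harmonic frequencies too; each reaction energy is the difference between the reactant and the product, each at its lowest located minimum: what the product side has, less what the reactant side has. In electronic energy the reaction energy is -22.6 kcal/mol, with zero-point energy -22.1 kcal/mol: this step's correction comes to +0.5 kcal/mol. With the count of molecules unchanged no vibration is won from free motion or lost to it; each vibration holds zero-point energy even at absolute zero, and the correction comes from how stiff the vibrations are on either side. Leaving the class aside and counting all 14,077 computed steps in which one molecule becomes another, none larger than 26 non-hydrogen atoms, the median correction is 0.0 kcal/mol, four in five from -0.9 kcal/mol to +1.8 kcal/mol; where no class is known, nothing is added to the electronic reaction energy; keep a margin of 1.8 kcal/mol. +0.6 kcal/mol is the median correction of 151 counted steps of this one class; four in five of them lie from +0.3 kcal/mol to +0.8 kcal/mol; this step's own correction lies inside that range. For a further step of the class: add 0.6 kcal/mol to its electronic reaction energy to obtain the one with zero-point energy; margin 0.3 kcal/mol (how far that range reaches from its median); both margins are on the correction between the two kinds of energy, neither on the level's own error. Worked on this step, the rule by the count of molecules keeps -22.6 kcal/mol; computed: -22.1 kcal/mol; 0.5 kcal/mol apart, inside the count's margin of 1.8 kcal/mol. Worked with the class's median, -22.6 kcal/mol plus 0.6 kcal/mol comes to -22.0 kcal/mol, 0.1 kcal/mol from the computed -22.1 kcal/mol, inside the class's margin of 0.3 kcal/mol; on this step the class's rule is the closer of the two.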